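What sits on the reacting atoms? Take the benzyl member first, `[N-:9]=[N+:2]=[O:7].O=C(OCc1ccccc1)[CH:6]=[CH2:4]>>O=C(OCc1ccccc1)[C@H:6]1[N:9]=[N:2][O:7][CH2:4]1`. C6 carries the ester group and one hydrogen, and C4 is the methylene end of the double bond. The other partner is the three-atom chain `[N-:9]=[N+:2]=[O:7]`, with O7 at one end, N9 at the other and N2 in the middle. Two bonds form, O7-C4 and N9-C6, and the reacting atoms close a ring of five atoms. C4-C6 drops to a single bond. O7-N2 drops to a single bond as well. All five members share this chain, these two alkene carbons and this change of bonds.

What differs, then, and how close to the reacting atoms does it sit? The difference lies on the ester oxygen, and the carbonyl carbon and that oxygen stand between the varied group and C6. Three of the esters put a methylene group on the oxygen, and each methylene bears an unsaturated unit: a phenyl ring in `C=CC(=O)OCc1ccccc1`, a carbon-carbon double bond in `C=CCOC(=O)C=C` and a cyano group in `C=CC(=O)OCC#N`. In `C=CC(=O)OC(C)C` the oxygen bears a carbon with two methyl groups. In `C=CC(=O)Oc1ccccc1` a ring carbon stands directly on the oxygen.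

Before any number, what would one expect from these structures? The forecaster reasoned that the barrier would be set by how easily the ester accepts electron density at the transition state. It reasoned that the group on the oxygen would act only remotely, by tuning how electron-poor the alkene would be. A withdrawing group should make the alkene a better acceptor and lower the barrier, and an alkyl donor should do the opposite. The cyanomethyl member should then have the lowest barrier, with its cyano group one carbon from the oxygen. The forecaster expected the phenyl member to come next, since an aryl oxygen would donate less into the carbonyl than an alkyl oxygen. Benzyl and allyl should come after that as primary alkyl groups, and the forecaster judged that benzyl would withdraw slightly more and sit just below allyl. The isopropyl member should have the highest barrier, with a plainly donating secondary alkyl group.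

What has to be known now is the height of each barrier. Energies are given in electronic energy at ωB97M-V/def2-TZVP//B3LYP-D3(BJ)/def2-SVP in the gas phase, unless something else is named, and a barrier is counted from the separated molecules. The blind forecast that the barriers would rise in the order the cyanomethyl member, the phenyl member, the benzyl member, the allyl member and the isopropyl member stays open: the calculation does not settle it: in rising order of the barrier in electronic energy above the separated molecules at ωB97M-V/def2-TZVP//B3LYP-D3(BJ)/def2-SVP in the gas phase: the phenyl member, 26.7 kcal/mol, and the allyl member, 27.2 kcal/mol, and the isopropyl member, 27.3 kcal/mol, and the cyanomethyl member, 27.6 kcal/mol, and the benzyl member, 27.7 kcal/mol, about the same.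

How wide is that spread, as one number? The calculation finds a range of 1.1 kcal/mol between the lowest and the highest value of the barrier in electronic energy above the separated molecules at ωB97M-V/def2-TZVP//B3LYP-D3(BJ)/def2-SVP in the gas phase in the series. A second count of the same barriers gives a range of 1.1 kcal/mol between the lowest and the highest value of the barrier in electronic energy above the separated molecules at B3LYP-D3(BJ)/def2-SVP in the gas phase in the series. Among its values stands a barrier of 22.2 kcal/mol in electronic energy above the separated molecules at B3LYP-D3(BJ)/def2-SVP in the gas phase for the allyl member. Beside it comes a barrier of 23.3 kcal/mol in electronic energy above the separated molecules at B3LYP-D3(BJ)/def2-SVP in the gas phase for the phenyl member.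

Does anything else vary from ester to ester? Take the energy of the whole step. Ring closure comes out at a reaction energy of -7.7 kcal/mol in electronic energy between the separate, relaxed molecules of the two sides at ωB97M-V/def2-TZVP//B3LYP-D3(BJ)/def2-SVP in the gas phase for the benzyl member. Next stands a reaction energy of -8.2 kcal/mol in electronic energy between the separate, relaxed molecules of the two sides at ωB97M-V/def2-TZVP//B3LYP-D3(BJ)/def2-SVP in the gas phase for the isopropyl member. The allyl ester brings a reaction energy of -8.4 kcal/mol in electronic energy between the separate, relaxed molecules of the two sides at ωB97M-V/def2-TZVP//B3LYP-D3(BJ)/def2-SVP in the gas phase for the allyl member. With the ring carbon on the oxygen there is a reaction energy of -8.4 kcal/mol in electronic energy between the separate, relaxed molecules of the two sides at ωB97M-V/def2-TZVP//B3LYP-D3(BJ)/def2-SVP in the gas phase for the phenyl member. The cyano group's ester comes to a reaction energy of -6.7 kcal/mol in electronic energy between the separate, relaxed molecules of the two sides at ωB97M-V/def2-TZVP//B3LYP-D3(BJ)/def2-SVP in the gas phase for the cyanomethyl member.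

How far have the two new bonds come at the saddle point? For that question, bond orders are Wiberg bond orders in the IAO basis and charges are IAO charges, at B3LYP-D3(BJ)/def2-SVP. The optimised structure has lengths of 1.98 Å for O7-C4 and 2.06 Å for N9-C6 at the transition state of the benzyl member. Next stand lengths of 1.98 Å for O7-C4 and 2.06 Å for N9-C6 at the transition state of the isopropyl member, lengths of 1.98 Å for O7-C4 and 2.06 Å for N9-C6 at the transition state of the allyl member and lengths of 1.96 Å for O7-C4 and 2.06 Å for N9-C6 at the transition state of the phenyl member. The last of the five has lengths of 1.96 Å for O7-C4 and 2.06 Å for N9-C6 at the transition state of the cyanomethyl member. O7-C4 and N9-C6 are about equally far along at the transition state of the cyanomethyl member. The transition state is central in all five members.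

One quantity remains to ask about: which charges do the atoms of the forming ring carry at the saddle point, and do they vary? The calculation places O7 with a charge of -0.26 e at the transition state of the isopropyl member, N9 with a charge of -0.15 e and C4 with a charge of -0.18 e. Beside these stand O7 with a charge of -0.26 e at the transition state of the phenyl member, N9 with a charge of -0.14 e and C4 with a charge of -0.18 e. The remaining comparison has O7 with a charge of -0.25 e at the transition state of the cyanomethyl member, N9 with a charge of -0.14 e and C4 with a charge of -0.17 e.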